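How high is the barrier of `C/[CH:5]=[CH:1]/[CH:9]=[CH:3]/C#N.O=[N+]([O-])[C:4]#[C:8]C(F)(F)F>>C[C@@H:5]1[CH:1]=[CH:9][C@H:3](C#N)[C:8](C(F)(F)F)=[C:4]1[N+](=O)[O-]`, and how much does that number depend on the level of theory?

Start with the bonds. Two new bonds form, C5-C4 and C3-C8. C4-C8 is drawn as a triple bond on the left and as a double bond on the right. C5-C1 and C9-C3 each drop to a single bond, and C1-C9 rises to a double bond. C5 carries the methyl group and C3 the cyano group, while C4 carries the nitro group and C8 the trifluoromethyl group. The atoms C5, C1, C9, C3, C8 and C4 make up the six-membered ring of the product.

The step drawn here, read from left to right, is a Diels-Alder reaction with an alkyne as the dienophile.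

The saddle point and the minima on both sides were optimised at B3LYP-D3(BJ)/def2-SVP. At the saddle point, the reacting atoms form a ring of six atoms. Every other level here is a single point on those same geometries. How high does the barrier come out at each level? What reaction energy does each level give?

The setting, unless another is named: electronic energy, B3LYP-D3(BJ)/def2-SVP, the gas phase, with a barrier measured from the separated molecules. The calculation starts from a barrier that comes to 6.0 kcal/mol in electronic energy above the separated molecules at B3LYP-D3(BJ)/def2-SVP in the gas phase. The first single point gives a barrier that comes to 8.8 kcal/mol in electronic energy above the separated molecules at M06-2X/6-311+G(d,p)//B3LYP-D3(BJ)/def2-SVP in the gas phase. The second single point gives a barrier that comes to 11.9 kcal/mol in electronic energy above the separated molecules at M06-2X/def2-TZVP//B3LYP-D3(BJ)/def2-SVP in the gas phase. The third single point gives a barrier that comes to 12.1 kcal/mol in electronic energy above the separated molecules at ωB97M-V/def2-TZVP//B3LYP-D3(BJ)/def2-SVP in the gas phase.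

Now the reaction energies, taken in the same order. The level of the geometry has a reaction energy of -74.0 kcal/mol in electronic energy between the separate, relaxed molecules of the two sides at B3LYP-D3(BJ)/def2-SVP in the gas phase. The first single point yields a reaction energy of -76.9 kcal/mol in electronic energy between the separate, relaxed molecules of the two sides at M06-2X/6-311+G(d,p)//B3LYP-D3(BJ)/def2-SVP in the gas phase. Next stands a reaction energy of -72.7 kcal/mol in electronic energy between the separate, relaxed molecules of the two sides at M06-2X/def2-TZVP//B3LYP-D3(BJ)/def2-SVP in the gas phase. Then comes a reaction energy of -76.0 kcal/mol in electronic energy between the separate, relaxed molecules of the two sides at ωB97M-V/def2-TZVP//B3LYP-D3(BJ)/def2-SVP in the gas phase.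

How far does each barrier lie from the one at the level of the geometry? Take the three single points once more, in the same order. With B3LYP-D3(BJ)/def2-SVP as the reference, M06-2X/6-311+G(d,p)//B3LYP-D3(BJ)/def2-SVP gives a barrier, counted from the separated molecules, that is 2.8 kcal/mol higher, in electronic energy in the gas phase. Next, with B3LYP-D3(BJ)/def2-SVP as the reference, M06-2X/def2-TZVP//B3LYP-D3(BJ)/def2-SVP gives a barrier, counted from the separated molecules, that is 5.9 kcal/mol higher, in electronic energy in the gas phase. Finally, with B3LYP-D3(BJ)/def2-SVP as the reference, ωB97M-V/def2-TZVP//B3LYP-D3(BJ)/def2-SVP gives a barrier, counted from the separated molecules, that is 6.1 kcal/mol higher, in electronic energy in the gas phase.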